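Here is today's case on the board: `[CH:2]#[N+:4][NH-:3].C[C:6](C1OCCO1)=[CH2:1]>>C[C@:6]1(C2OCCO2)[CH:2]=[N:4][NH:3][CH2:1]1`. The forecaster's first thought on seeing these structures was that C6 would be the awkward end of the alkene. Look at what C6 carries: a methyl group and a dioxolane ring, while C1 is a bare methylene. As drawn, from left to right, this step is a 1,3-dipolar cycloaddition of a nitrile imine to an alkene. Partner A is `[CH:2]#[N+:4][NH-:3]`, which bears C2, N3 and N4, and partner B is `[CH2:1]=[C:6](C)C1OCCO1`, which bears C1 and C6.

Now read the drawing with me. In partner A, C2 and N4 are joined by a triple bond as drawn, N4 bears the positive formal charge and N3 bears the negative one. Which bonds must form? Two: C2-C6 and N3-C1. They close a five-membered ring, and C6 ends up as a ring carbon with four carbon neighbours. In the same step C6-C1 drops to a single bond, and the drawing takes C2-N4 from triple to double.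

What should all that do to the two contacts? The forecaster reasoned that the carbon end of the dipole would normally seek the less substituted alkene carbon. Here C2 would have to attack C6 instead. That mismatch should push the C2-C6 contact out to the longer distance. The N3-C1 contact at the bare methylene should be the shorter of the two. The forecaster expected both contacts to be still open at the transition state. It reasoned that the step would release a great deal of energy and that the transition state would therefore come early on the path.

And how high should the climb be? The forecaster pictured partner A as a small, high-energy dipole that should react with ease by itself. It argued that the methyl and dioxolane groups at C6 would add to the cost of the carbon-carbon contact. The forecaster judged that these effects would fix the height above the complex of the two partners.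

Now you can open the calculation. It locates a saddle point with a single imaginary frequency of 363i cm-1. The path runs in one stage.

How long is the contact at the substituted carbon? The optimised structure has C2-C6 measuring 2.32 Å at the transition state. The forecast of 2.40 Å for C2-C6 turned out 0.08 Å too long, which counts as a hit.

And at the methylene? There the same structure has N3-C1 measuring 2.41 Å. The forecast of 2.20 Å for N3-C1 turned out 0.21 Å too short. The guess that N3-C1 would be the shorter of the two contacts did not hold.

For comparison, take the finished ring, with C2-C6 measuring 1.52 Å at the product end of the path and N3-C1 measuring 1.47 Å. What does the motion across the saddle point look like? In the imaginary mode, C2-C6 makes up 63% of the stretching of the two forming bonds in the imaginary mode, and N3-C1 makes up 37% of the stretching of the two forming bonds in the imaginary mode.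

Lengths alone give you no scale for progress, and for that you need one convention: the bond orders are of Wiberg's kind, in the IAO basis and the charges are IAO charges, at B3LYP-D3(BJ)/def2-SVP. Turn next to bonds already present in the partners, where the calculation has a bond order of 2.15 for C2-N4 at the transition state, a bond order of 1.65 for C6-C1 and a bond order of 1.46 for N4-N3. What about the new bonds? The bond order of C2-C6 at the transition state, 0.24, and that of N3-C1, 0.24, are about the same. C2-C6 has covered 25% of the way to its product bond order at the transition state, and N3-C1 has covered 24% of the way to its product bond order. On average the two forming bonds stand at 24% of their change in bond order. C2-C6 and N3-C1 are about equally far along at the transition state. The blind forecast that the transition state would be early holds: this is an early transition state.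

Has any charge crossed between the partners by then? Partner A has given up 0.04 e of charge at the transition state, and partner B has taken up 0.04 e of charge at the transition state.

Energies come last, and one convention covers them: unless the sentence names something else, read every energy as electronic energy with zero-point energy at ωB97M-V/def2-TZVP on geometries from B3LYP-D3(BJ)/def2-SVP in the gas phase and every barrier as measured from the complex of the two partners. What waits at the far end of the path? The calculation arrives at a reaction energy of -57.3 kcal/mol between the minima at the two ends of the path, in electronic energy with zero-point energy at ωB97M-V/def2-TZVP//B3LYP-D3(BJ)/def2-SVP in the gas phase.

And the climb itself? With the saddle point and the minima on both sides kept as optimised at B3LYP-D3(BJ)/def2-SVP, the barrier in electronic energy with zero-point energy above the complex of the two partners in the gas phase comes to 13.4 kcal/mol at B3LYP-D3(BJ)/def2-SVP, 12.1 kcal/mol at PBE0-D3(BJ)/def2-TZVP, 15.4 kcal/mol at ωB97X-D/def2-SVP, 15.8 kcal/mol at ωB97X-D/def2-TZVP and 13.7 kcal/mol at ωB97M-V/def2-TZVP. The blind forecast of 13.0 kcal/mol for the barrier in electronic energy with zero-point energy above the complex of the two partners at ωB97M-V/def2-TZVP//B3LYP-D3(BJ)/def2-SVP in the gas phase turned out 0.7 kcal/mol too low, which counts as a hit.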